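The forecaster had the two drawn molecules, the product, the list of bonds that change, and the method to be used. It had no geometry, no energy and no bond order from the calculation. To fix the names: partner A is `N#C[c:8]1[cH:5][cH:2]o[cH:6]1`, which bears C2, C5, C6 and C8, and partner B is `[O:7]=[CH:3]c1cccs1`, which bears C3 and O7. The whole step, with labels, is `N#C[c:8]1[cH:5][cH:2]o[cH:6]1.c1csc([CH:3]=[O:7])c1>>N#C[C:8]1=[CH:5][C@@H:2]2O[C@H:6]1[O:7][C@@H:3]2c1cccs1`.

Anyone can read the bookkeeping off the drawing. Partner A is a five-membered ring with one oxygen, and its cyano group stands on C8. Partner B is an aldehyde whose carbonyl carbon C3 carries a thiophene ring. C2-C3 forms and C6-O7 forms, so a new six-membered ring closes across the old ring. In the product C6 is bonded to two oxygen atoms, the old ring oxygen and O7. C5-C8 rises to a double bond, while C2-C5 drops to a single bond. C8-C6 drops to a single bond as well, and so does C3-O7.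

On the height of the climb, the forecaster reasoned that partner A would be a reluctant four-carbon component, because it would have to give up the stabilisation of its ring. It thought that the cyano group on C8 would weaken it further as a donor. A carbonyl group was expected to be an unwilling two-atom component toward such a ring, and the thiophene was thought to take away some of its pull. The forecaster concluded that the barrier would be high.

On the two new bonds, the forecaster judged C3 to be the electron-seeking end of the carbonyl group. It judged C2, remote from the cyano group, to be the end of partner A that would give electrons more readily. The carbon-carbon contact was therefore expected to be the tighter one at the top of the path, and the carbon-oxygen contact was expected to be the longer one. Because the forecaster thought the reaction would release hardly any energy, the transition state was expected to be central.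

Now to the optimised saddle point, where the reacting atoms form a ring of six atoms in the endo shape. On the carbon-carbon side it has C2-C3 measuring 2.10 Å at the transition state, against C2-C3 measuring 1.58 Å at the product end of the path. The blind forecast of 2.05 Å for C2-C3 at the transition state came out 0.05 Å too short, which counts as a hit. The other new contact shows up as C6-O7 measuring 1.72 Å, and the path ends with C6-O7 measuring 1.44 Å at the product end of the path. For this carbon-oxygen distance, the blind forecast of 2.25 Å for C6-O7 at the transition state came out 0.53 Å too long.

Lengths of bonds between different elements are awkward to set side by side, and bond orders give a second view. A note on definitions: charges are IAO charges and bond orders are Wiberg bond orders in the IAO basis, at B3LYP-D3(BJ)/def2-SVP. By that count, C2-C3 stands at 50% of its change in bond order at the transition state, and C6-O7 stands at 62% of its change in bond order. As an overall figure, on average the two forming bonds stand at 56% of their change in bond order. Regarding the place of the saddle point on the path, the blind forecast that the transition state would be central holds: the transition state is central.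

What does it cost to get there? The convention comes before the figures: what follows is electronic energy at ωB97M-V/def2-TZVP on geometries from B3LYP-D3(BJ)/def2-SVP in the gas phase wherever nothing else is named, with each barrier counted from the separated molecules. Splitting the climb into the bending of each molecule and what they get back from each other, the 31.2 kcal/mol of electronic energy to distort partner A, the 16.0 kcal/mol of electronic energy to distort partner B and the electronic interaction energy of -20.4 kcal/mol between them add up to the barrier of 26.8 kcal/mol in electronic energy above the separated molecules at B3LYP-D3(BJ)/def2-SVP in the gas phase. The product side is described by a reaction energy in electronic energy between the separate, relaxed molecules of the two sides at ωB97M-V/def2-TZVP//B3LYP-D3(BJ)/def2-SVP in the gas phase that comes to 5.8 kcal/mol. At this level the reaction is uphill, and so less favourable than the forecaster's guess that it would release hardly any energy. With the reference method, the calculation arrives at a 28.7 kcal/mol barrier in electronic energy above the separated molecules at ωB97M-V/def2-TZVP//B3LYP-D3(BJ)/def2-SVP in the gas phase. The blind forecast of 30.0 kcal/mol for the barrier in electronic energy above the separated molecules at ωB97M-V/def2-TZVP//B3LYP-D3(BJ)/def2-SVP in the gas phase came out 1.3 kcal/mol too high, which counts as a hit.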